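`C1CC1[C:3]([CH:4]=[CH2:7])=[O:6].C1[CH:1]=[CH:9]1>>C1CC1[C:3]1=[CH:4][CH2:7][C@@H:1]2C[C@@H:9]2[O:6]1`

`CC(C)[C:3]([CH:4]=[CH2:7])=[O:6].C1[CH:1]=[CH:9]1>>CC(C)[C:3]1=[CH:4][CH2:7][C@H:1]2C[C@H:9]2[O:6]1`

One class holds both reactions shown: taken from left to right as drawn, either one is a hetero-Diels-Alder reaction of a heterodiene with an alkene.

Both reactions share one molecule on the left-hand side, cyclopropene, with its double bond between C1 and C9, and both share the chain C7, C4, C3, O6 of a vinyl ketone, the other molecule on that side. On the right-hand side of each stands a single molecule, in which a six-membered ring of O6, C3, C4, C7, C1 and C9 shares the C1-C9 edge with a three-membered ring. Two bonds are new there: C7-C1 forms, and O6-C9 forms. The C4-C3 bond rises to a double bond. C7-C4 drops to a single bond, C3-O6 drops to a single bond, and C1-C9 drops to a single bond. The one group changed from member to member is the substituent on C3: a cyclopropyl group in the cyclopropyl member, an isopropyl group in the isopropyl member. It stands directly on an atom whose bonds change, and on C3 on both sides. On the left-hand side C3 is the carbonyl carbon; on the right-hand side it is the ring carbon between O6 and C4.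

The level B3LYP-D3(BJ)/def2-SVP and the gas phase are common to the four reaction energies; a reaction energy is, for both members, the difference between the separate, relaxed molecules of the two sides, left-hand side subtracted from right-hand side; neither kind of energy has structures of its own: structures and harmonic frequencies are those of B3LYP-D3(BJ)/def2-SVP; which member has the lower, that is the more negative, reaction energy is said only for differences above 1.0 kcal/mol; in the free energies the temperature is 298.15 K and each molecule is an ideal gas at 1 atm; both reactions join two molecules into one; the entropy lost with the free motion of two molecules enters only the free energy, with a plus sign.

In electronic energy the reaction energy of the cyclopropyl member is -54.5 kcal/mol and that of the isopropyl member -56.5 kcal/mol; the difference comes to 2.0 kcal/mol, and the lower value belongs to the isopropyl member.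

The reaction energies in free energy are -35.4 kcal/mol (the cyclopropyl member) and -37.3 kcal/mol (the isopropyl member); the difference comes to 1.9 kcal/mol, and the lower value belongs to the isopropyl member.

The difference, the isopropyl member's reaction energy less the cyclopropyl member's, is what a formal exchange would cost or give: the isopropyl member's reaction forwards together with the cyclopropyl member's backwards.

The shifts from electronic energy to free energy are +19.1 kcal/mol (the cyclopropyl member) and +19.2 kcal/mol (the isopropyl member): the difference goes from -2.0 kcal/mol to -1.9 kcal/mol, a change of 0.1 kcal/mol.

Within the class (112 counted pairs from 141 reactions), the median sizes are 19.0 kcal/mol for the shift of a reaction energy and 0.2 kcal/mol for the change of a difference; in eight pairs out of ten the change stays at 0.4 kcal/mol or less; a lower member is named in electronic energy in 76 pairs; in free energy that member stays lower in 69, gives way in none, and the call is too close in 7; that count includes this pair.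

If the pair is a new one of this class, the difference in electronic energy is kept as the estimate in free energy, with 0.4 kcal/mol either way covering eight cases out of ten; in 69 of the 76 ranked pairs the lower member stays the same; one reaction energy alone shifts by 19.0 kcal/mol in the median, at least double the 0.2 kcal/mol of a difference; the 0.4 kcal/mol reflects how the differences scatter, not how accurate the harmonic treatment is.

Held against that rule, this pair's difference changes by 0.1 kcal/mol, within the rule's 0.4 kcal/mol; and the isopropyl member keeps the lower reaction energy from electronic energy to free energy.

How often such an estimate holds was counted on some computed cases of the class; for further cases it may hold less often.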